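Which bonds change in `C[N:7]1[C:1](=O)[CH:5](C)[C:4]1=O>>C[CH:5]=[C:1]=O.C[N:7]=[C:4]=O`, and what do I allow for on its barrier?

The bonds that have to be broken are C5-C4 and N7-C1, and the bonds that have to be made double are C5-C1 and N7-C4. Its class: steps of two public data sets, computed anew, in which bonds between the same elements form, break and change their order in the same pattern.

Start with the reactant, `C[CH:5]1[C:1](=O)[N:7](C)[C:4]1=O`. It is a single molecule with one ring of four atoms, and the ring runs N7, C1, C5, C4 and back to N7. N7 is the ring nitrogen: it carries a methyl group and is bonded to both carbonyl carbons, C1 and C4, so the molecule is a cyclic imide. Each of C1 and C4 carries one oxygen outside the ring as a carbonyl group. C5 is bonded to C1 and C4, and it bears one hydrogen and a methyl group. The drawn structure has no formal charges.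

Now take the ring bonds in turn. C5-C4 and N7-C1 lie opposite each other and share no atom. The other two ring bonds, C5-C1 and N7-C4, also lie opposite each other, and each keeps its two atoms linked. C5-C4 breaks and N7-C1 breaks in the same step, and the ring opens into two separate molecules. At the saddle point the reacting atoms C1, C4, C5 and N7 form a ring of four atoms.

C5-C1 rises to a double bond, and C1 now bears two double bonds, to C5 and to its oxygen, in the ketene `CC=C=O`. N7-C4 rises to a double bond, and C4 now bears two double bonds, to N7 and to its oxygen, in methyl isocyanate, `CN=C=O`.

Counted from the minimum at the reactant end of the path: electronic energies, gas phase, geometries from B3LYP-D3(BJ)/def2-SVP throughout. The barrier of this step: 52.4 kcal/mol at B3LYP/def2-SVP; 52.4 kcal/mol at B3LYP-D3(BJ)/def2-SVP; the move, 0.0 kcal/mol. The class's own record, 85 steps computed alike: a median move of -0.5 kcal/mol, eight of ten from -0.8 kcal/mol to +0.1 kcal/mol: this step lies inside that span. The class's median move, -0.5 kcal/mol, is small: what counts on a next step of this class computed alike is the allowance: the barrier at B3LYP/def2-SVP with the median added came within 0.6 kcal/mol of the barrier at B3LYP-D3(BJ)/def2-SVP in eight of ten or more of these steps. On this step itself 52.4 kcal/mol with the median added gives 51.9 kcal/mol, 0.5 kcal/mol from the 52.4 kcal/mol at B3LYP-D3(BJ)/def2-SVP: within that allowance; with nothing added the two barriers lie 0.0 kcal/mol apart; this step is one of the 85 steps counted.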